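The forecaster's first thought on seeing the two structures was that they might be a poor match. Here they are, with the step as drawn: `CS(=O)(=O)[N:2]=[N+:8]=[N-:1].O=[N+]([O-])[CH:7]=[CH2:9]>>CS(=O)(=O)[N:2]1[N:8]=[N:1][C@H:7]([N+](=O)[O-])[CH2:9]1`. The step drawn here, read from left to right, is a 1,3-dipolar cycloaddition of an azide to an alkene. Partner A is `CS(=O)(=O)[N:2]=[N+:8]=[N-:1]`, which bears N1, N2 and N8, and partner B is `[CH2:9]=[CH:7][N+](=O)[O-]`, which bears C7 and C9.

Read the drawing with me before anything else. N2 carries the methylsulfonyl group, N8 stands in the middle of the azide chain and N1 is its free end. On the other side, C7 bears the nitro group and C9 is the bare methylene end. Two bonds form, N2-C9 and N1-C7, and the product holds a five-membered ring in which N2, N8, N1, C7 and C9 are joined in turn.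

What lay behind that poor match? The forecaster reasoned that the sulfonyl group would drain electron density from the azide. It reasoned that the nitro group would make the alkene strongly electron poor, and it thought that such an alkene would want an electron-rich azide. Neither molecule should help the other much. The forecaster judged C7 to be the less electrophilic carbon for N1 to attack. The forecaster concluded that both points would raise the barrier.

And the two new bonds? They should be strongly unequal at the transition state. The forecaster reasoned that C9 would be the natural site of attack, and it expected a shorter contact at N2-C9. It reasoned that the nitro group would spread the charge building at C7, and it expected a longer contact at N1-C7. What of the transition state as a whole? The forecaster judged that both bonds would still be long beside their final single bonds. It expected the azide to be only partly bent and the alkene only partly pyramidalized. The forecaster concluded that the transition state would be central along the path.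

Now you open the calculation. How long are the new bonds at the saddle point? The optimised structure has an N2-C9 distance of 2.01 Å at the transition state. The forecast of 2.05 Å for N2-C9 is 0.04 Å longer than the calculated value and counts as a hit. The other contact comes out with an N1-C7 distance of 2.24 Å. On this bond, the forecast of 2.35 Å for N1-C7 is 0.11 Å longer than the calculated value and counts as a hit. Put the two side by side: N1-C7 at the transition state, 2.24 Å, is longer than N2-C9, 2.01 Å. The path ends in the finished ring with an N2-C9 distance of 1.47 Å at the product end of the path and an N1-C7 distance of 1.49 Å.

How much bond is there at those distances? The bond orders are of Wiberg's kind, in the IAO basis and the charges are IAO charges, at B3LYP-D3(BJ)/def2-SVP. The saddle point carries N2-C9 with a bond order of 0.41 at the transition state and N1-C7 with a bond order of 0.31. N2-C9 has covered 43% of the way to its product bond order, and N1-C7 has covered 32% of the way to its product bond order. Look next at the bonds the two partners brought with them. The old framework shows N2-N8 with a bond order of 1.38, C9-C7 with a bond order of 1.49 and N8-N1 with a bond order of 2.17. The two forming bonds have made 37% of their change in bond order on average. Along the path the bonds change in one stage. Where, then, does the saddle point stand on the path? The blind forecast that the transition state would be central does not hold: the saddle point is early.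

Which way does charge travel on the way up? Partner A has given up 0.03 e of charge at the transition state, and partner B has taken up 0.03 e of charge at the transition state. Which frontier pairing lies closer? The gap from the HOMO of partner A to the LUMO of partner B at B3LYP-D3(BJ)/def2-SVP, 5.5 eV, is smaller than the gap from the HOMO of partner B to the LUMO of partner A at B3LYP-D3(BJ)/def2-SVP, 6.1 eV.

Now the energy, the last question on your list. What follows is electronic energy at ωB97M-V/def2-TZVP on geometries from B3LYP-D3(BJ)/def2-SVP in the gas phase, with each barrier counted from the complex of the two partners, wherever nothing else is named. What does it cost to bend each partner, and what comes back once they touch? The 24.8 kcal/mol of electronic energy to distort partner A, the 7.6 kcal/mol of electronic energy to distort partner B and the electronic interaction energy of -22.8 kcal/mol between them add up to the barrier of 9.6 kcal/mol in electronic energy above the separated molecules at B3LYP-D3(BJ)/def2-SVP in the gas phase. Now move the starting point, and the same structures give a barrier that comes to 20.9 kcal/mol in electronic energy above the complex of the two partners at B3LYP-D3(BJ)/def2-SVP in the gas phase. The depth of the complex is no sharp number here: in a double-zeta basis close partners borrow each other's basis functions, and that lowers both the complex and the transition state by a few kcal/mol against the separated molecules. Where does the path end? It ends with a reaction energy of -19.0 kcal/mol in electronic energy between the minima at the two ends of the path at ωB97M-V/def2-TZVP//B3LYP-D3(BJ)/def2-SVP in the gas phase. Return once more to the top of the path, where the calculation arrives at a barrier that comes to 24.3 kcal/mol in electronic energy above the complex of the two partners at ωB97M-V/def2-TZVP//B3LYP-D3(BJ)/def2-SVP in the gas phase. The blind forecast of 22.0 kcal/mol for the barrier in electronic energy above the complex of the two partners at ωB97M-V/def2-TZVP//B3LYP-D3(BJ)/def2-SVP in the gas phase lies 2.3 kcal/mol under the calculated value.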